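`C[N:6]=[N+:5]=[N-:4].C[C:9]#[C:3]c1ccc(F)cc1`

The azide carries a methyl group on N6, next to the central nitrogen N5, and its other end, N4, bears no group. The alkyne has a methyl group on C9 and a para-fluorophenyl group on C3. The reaction as drawn is `C[N:6]=[N+:5]=[N-:4].C[C:9]#[C:3]c1ccc(F)cc1>>C[n:6]1[n:5][n:4][c:3](-c2ccc(F)cc2)[c:9]1C`. As drawn, from left to right, this step is a 1,3-dipolar cycloaddition of an azide to an alkyne. Two bonds form, N6-C9 and N4-C3, and the reacting atoms make up a ring of five atoms at the transition state. In the product the two methyl groups stand on the adjacent ring atoms N6 and C9, and the aryl group stands on C3, bonded to N4.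

From these structures one would expect a sluggish addition. An azide should be a poor partner for this alkyne, and the alkyne would have to bend substantially on the way to the transition state. Neither group on the alkyne should be strongly withdrawing or donating, so little polarisation would be expected to ease the approach. The forecaster reasoned that the aryl group would lend slight stabilisation to the N4-C3 bond as it forms, and that the closeness of the methyl groups on N6 and C9 would roughly cancel that gain. The forecaster expected a strongly negative reaction energy. It reasoned that two pi bonds would be traded for two sigma bonds. The new ring should add further stabilisation, and the aryl group should extend its conjugation. The forecaster judged that the loss of the linear alkyne geometry would offset part of that gain.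

Here the level is ωB97M-V/def2-TZVP//B3LYP-D3(BJ)/def2-SVP in the gas phase, energies are told in electronic energy and a barrier is measured from the separated molecules, save where something else is named. The calculation gives a barrier of 21.9 kcal/mol above the separated molecules, in electronic energy at ωB97M-V/def2-TZVP//B3LYP-D3(BJ)/def2-SVP in the gas phase. The blind forecast of 28.0 kcal/mol for the barrier in electronic energy above the separated molecules at ωB97M-V/def2-TZVP//B3LYP-D3(BJ)/def2-SVP in the gas phase came out 6.1 kcal/mol too high.

Where the count starts is a choice of its own. A second starting point gives a barrier of 26.7 kcal/mol above the complex of the two partners, in electronic energy at ωB97M-V/def2-TZVP//B3LYP-D3(BJ)/def2-SVP in the gas phase. Counted from the complex of the two partners the barrier in electronic energy at B3LYP-D3(BJ)/def2-SVP in the gas phase is 6.6 kcal/mol higher than counted from the separated molecules. One caution: in a basis of this size each partner borrows the other's basis functions once the two are close, which lowers the complex and the transition state by a few kcal/mol against the separated molecules (basis-set superposition).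

The level of theory is the next thing to vary, with the geometries kept. One set of structures, the saddle point and the minima on both sides as optimised at B3LYP-D3(BJ)/def2-SVP, gives a barrier in electronic energy above the separated molecules in the gas phase of 16.4 kcal/mol at B3LYP-D3(BJ)/def2-SVP, 20.2 kcal/mol at B3LYP-D3(BJ)/def2-TZVP, 20.3 kcal/mol at M06-2X/6-31G(d), 24.8 kcal/mol at M06-2X/def2-TZVP and 21.9 kcal/mol at ωB97M-V/def2-TZVP. Measured against the level of the geometries, from B3LYP-D3(BJ)/def2-SVP to B3LYP-D3(BJ)/def2-TZVP//B3LYP-D3(BJ)/def2-SVP the barrier, counted from the separated molecules, rises by 3.8 kcal/mol; both barriers are in electronic energy in the gas phase. Next, from B3LYP-D3(BJ)/def2-SVP to M06-2X/6-31G(d)//B3LYP-D3(BJ)/def2-SVP the barrier, counted from the separated molecules, rises by 3.9 kcal/mol; both barriers are in electronic energy in the gas phase. Last, from B3LYP-D3(BJ)/def2-SVP to M06-2X/def2-TZVP//B3LYP-D3(BJ)/def2-SVP the barrier, counted from the separated molecules, rises by 8.4 kcal/mol; both barriers are in electronic energy in the gas phase.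

The path ends at `Cc1c(-c2ccc(F)cc2)nnn1C`. The step shows a -69.3 kcal/mol reaction energy between the minima at the two ends of the path, in electronic energy at ωB97M-V/def2-TZVP//B3LYP-D3(BJ)/def2-SVP in the gas phase. The same path has a -66.7 kcal/mol reaction energy between the minima at the two ends of the path, in electronic energy at B3LYP-D3(BJ)/def2-SVP in the gas phase. The two sides show a -74.1 kcal/mol reaction energy between the separate, relaxed molecules of the two sides, in electronic energy at ωB97M-V/def2-TZVP//B3LYP-D3(BJ)/def2-SVP in the gas phase. The blind forecast of -55.0 kcal/mol for the reaction energy in electronic energy between the separate, relaxed molecules of the two sides at ωB97M-V/def2-TZVP//B3LYP-D3(BJ)/def2-SVP in the gas phase came out 19.1 kcal/mol too high.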